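`[BH3-:7][NH3+:4].c1ccc(/[CH:6]=[N:1]/c2ncco2)cc1>>[BH2:7][NH2:4].c1ccc([CH2:6][NH:1]c2ncco2)cc1`

`[BH3-:7][NH3+:4].c1ccc(/[CH:6]=[N:1]/c2ccco2)cc1>>[BH2:7][NH2:4].c1ccc([CH2:6][NH:1]c2ccco2)cc1`

The two reactions shown share their class: either one, taken from left to right as drawn, is a transfer of two hydrogens from an amine borane to an imine.

Same in both reactions: the left-hand side pairs the amine borane with an imine whose C6 carries a phenyl ring and one hydrogen, and the right-hand side holds a boron-nitrogen molecule beside a secondary amine. Left side, amine borane: B7 and N4 carry three hydrogens each, with H7 on B7 and H4 on N4. Right side: B7 and N4 carry two hydrogens each. Two bonds are new on the right-hand side, H7-C6 and H4-N1. Two are gone, B7-H7 and H4-N4. C6-N1 drops to a single bond, double in the imine and single in the amine.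

The one change between the members is the group on N1: oxazol-2-yl in the oxazol-2-yl member, 2-furyl in the 2-furyl member. Each group is a five-membered ring with one oxygen, joined through the carbon next to that oxygen. The ring atom on the other side of that carbon is a nitrogen in the oxazol-2-yl member and a carbon in the 2-furyl member. On both sides of each reaction the group is bonded directly to N1, an atom whose bonds change, and stands one atom away from C6. B7 and N4 lie in a separate molecule on each side.

Structures are not part of the comparison: reactants and products are the gas-phase ones in both media; the reaction energies compared are electronic ones, from the single level B3LYP-D3(BJ)/def2-SVP; lower means further towards the negative; at 1.0 kcal/mol or less apart, two reaction energies are too close to call; for both members the reaction energy is taken between the separate, relaxed molecules of the two sides, right-hand side less left-hand side.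

The oxazol-2-yl member has a reaction energy of -27.1 kcal/mol in the gas phase, the 2-furyl member one of -20.7 kcal/mol, so that the oxazol-2-yl member lies 6.4 kcal/mol lower.

In a conductor-like polarizable continuum model of acetonitrile the reaction energy of the oxazol-2-yl member is -16.8 kcal/mol and that of the 2-furyl member -11.2 kcal/mol: the oxazol-2-yl member is lower in reaction energy by 5.6 kcal/mol.

The difference, the 2-furyl member's reaction energy less the oxazol-2-yl member's, is what a formal exchange would cost or give: the 2-furyl member's reaction forwards together with the oxazol-2-yl member's backwards.

On going from the gas phase to the conductor-like model of acetonitrile the reaction energy of the oxazol-2-yl member shifts by +10.3 kcal/mol, the one of the 2-furyl member by +9.5 kcal/mol; the difference between the two changes by 0.8 kcal/mol, from +6.4 kcal/mol to +5.6 kcal/mol.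

The count for this class covers 151 pairs built from 125 reactions: this change of medium shifts a reaction energy by 10.8 kcal/mol and the difference within a pair by 0.5 kcal/mol, median sizes; in eight pairs out of ten the difference changes by at most 1.1 kcal/mol; for the 95 pairs that can be ranked in the gas phase, the ranking in the conductor-like model of acetonitrile is the same in 91, reversed in none and too close to call in 4; this pair was itself counted.

Given a further pair from this class, no correction is applied: the difference in the gas phase is taken over in the conductor-like model of acetonitrile, and eight times out of ten that misses by 1.1 kcal/mol or less; of the 95 ranked pairs the ranking survives in 91; single reaction energies are shifted at least twice as much, 10.8 kcal/mol against 0.5 kcal/mol in the median; whether the continuum model is right in itself, these counts do not say.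

This pair's own difference changes by 0.8 kcal/mol between the two settings, within the rule's 1.1 kcal/mol; the ranking is the same both times: the oxazol-2-yl member lies lower in the gas phase and in the conductor-like model of acetonitrile.

How often such an estimate holds was counted on some computed cases of the class; for further cases it may hold less often.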